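`C[c:3]1[n:2][n:11][cH:1][n:5][n:4]1.C[C:6](C=O)=[CH2:10]>>C[C@:3]12[N:2]=[N:11][C@H:1]([N:5]=[N:4]1)[C@@:6](C)(C=O)[CH2:10]2`

`C[c:3]1[n:2][n:11][cH:1][n:5][n:4]1.C[C:6](C)=[CH2:10]>>C[C@:3]12[N:2]=[N:11][C@H:1]([N:5]=[N:4]1)[C:6](C)(C)[CH2:10]2`

The two reactions drawn here belong to one class: read from left to right, each is a Diels-Alder reaction of an azine with an alkene or allene.

One change separates the two drawings: the formyl member has a formyl group on C6 where the methyl member has a methyl group. That group sits directly on C6, one of the reacting atoms. Apart from it, C6 carries a methyl group in both members and is double-bonded to C10, a methylene end. The alkene of the formyl member is an aldehyde with its double bond attached to the carbonyl carbon; the alkene of the methyl member is a hydrocarbon with two methyl groups on C6. The azine is the same molecule in both: a six-membered ring of C3, N2, N11, C1, N5 and N4, with a methyl group on C3 and a hydrogen on C1. Two bonds form, C3-C10 and C1-C6, and no bond breaks in the drawing. C10-C6 drops to a single bond. C3-N2, C3-N4, N5-C1 and N11-C1 each drop to a single bond, while N2-N11 and N4-N5 each rise to a double bond. Each product is bicyclic: C3 and C1 are the bridgeheads, linked by three bridges of two atoms each, namely N2-N11, N4-N5 and C10-C6. The formyl or methyl group stays on C6, now a carbon with four single bonds.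

The kind of energy and the medium stay the same throughout: electronic energy, in the gas phase; each structure is the one optimised at B3LYP-D3(BJ)/def2-SVP, whatever the level of its energy; gaps of 1.0 kcal/mol or less are left uncalled; a barrier means, for both members, the height above the separated molecules.

The formyl member comes to a barrier of 21.7 kcal/mol at B3LYP/def2-SVP, the methyl member to one of 20.4 kcal/mol: the methyl member has the lower barrier, by 1.3 kcal/mol.

At B3LYP-D3(BJ)/def2-SVP, the formyl member has a barrier of 11.1 kcal/mol and the methyl member one of 9.8 kcal/mol; the methyl member's is the lower by 1.3 kcal/mol.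

Set against B3LYP/def2-SVP, B3LYP-D3(BJ)/def2-SVP moves the formyl member's barrier by -10.6 kcal/mol and the methyl member's by -10.6 kcal/mol: taken as the methyl member's barrier less the formyl member's, the gap is -1.3 kcal/mol before the change and after, the same to the tenth.

Among 319 counted pairs that 277 reactions of the class form, the median size of a barrier's move is 10.9 kcal/mol, that of a gap's move 0.9 kcal/mol; 2.1 kcal/mol or less is the move of eight gaps in ten; the order that is called at B3LYP/def2-SVP, in 210 pairs, stands at B3LYP-D3(BJ)/def2-SVP in 143, is turned round in 3 and is too close to call in 64; this pair is among those counted.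

For a further pair of this class, carry the gap over from B3LYP/def2-SVP to B3LYP-D3(BJ)/def2-SVP unchanged and allow 2.1 kcal/mol, which covers eight cases of ten; a barrier by itself moves by 10.9 kcal/mol in the median, at least twice as far as a gap (0.9 kcal/mol); the 2.1 kcal/mol comes from the spread of the gaps' moves and says nothing of the error of either level.

Here the gap moves by 0.0 kcal/mol, which is within the allowance of 2.1 kcal/mol; the methyl member has the lower barrier at B3LYP/def2-SVP and at B3LYP-D3(BJ)/def2-SVP alike: the order holds.

How often such an estimate holds was counted on some computed cases of the class; for further cases it may hold less often.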